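`CC(C)[C:6]([O:4][CH2:9][CH:7]=[CH2:2])=[S:3]>>CC(C)[C:6](=[O:4])[S:3][CH2:2][CH:7]=[CH2:9]`

`N#C[C:6]([O:4][CH2:9][CH:7]=[CH2:2])=[S:3]>>N#C[C:6](=[O:4])[S:3][CH2:2][CH:7]=[CH2:9]`

Each of the two reactions drawn here, read from left to right, is a [3,3] rearrangement of an O-allylic thiono compound to the S-allylic thiolo compound, drawn as one step.

The single change between the two structures is the group on C6: an isopropyl group in the isopropyl member, a cyano group in the cyano member. In each reactant, C6 carries S3 by a double bond and O4 by a single bond, and O4 is joined to the allyl chain C9-C7-C2, whose double bond lies between C7 and C2. In both reactions S3-C2 forms and O4-C9 breaks. C6-O4 rises to a double bond and S3-C6 drops to a single bond, while C9-C7 rises to a double bond and C7-C2 drops to a single bond. The changed group stands on C6, which itself gains or loses no bond; C6 is bonded to S3, which gains one, and to O4, which loses one. Each product has O4 doubly bonded to C6 and the allyl chain on S3 through C2, with the group still on C6.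

For either member a barrier is the height above the reactant at its lowest located minimum; the kind of energy and the medium stay the same throughout: electronic energy, in the gas phase; gaps of 1.0 kcal/mol or less are left uncalled; the energies at both levels rest on the geometries optimised at B3LYP-D3(BJ)/def2-SVP. The members are compared by their chair transition states, and the boat ones are left out.

At B3LYP-D3(BJ)/def2-SVP one finds a barrier of 30.1 kcal/mol for the isopropyl member and of 25.9 kcal/mol for the cyano member, a gap of 4.2 kcal/mol with the cyano member as the lower.

At ωB97M-V/def2-TZVP, the isopropyl member has a barrier of 34.7 kcal/mol and the cyano member one of 29.9 kcal/mol; between the two lies a gap of 4.8 kcal/mol, the cyano member being the lower.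

The isopropyl member's barrier moves by +4.6 kcal/mol from B3LYP-D3(BJ)/def2-SVP to ωB97M-V/def2-TZVP, the cyano member's by +4.0 kcal/mol; the cyano member's barrier less the isopropyl member's makes a gap of -4.2 kcal/mol before the change and of -4.8 kcal/mol after, a move of 0.6 kcal/mol.

Taking the counted pairs of the class together, 143 pairs of 121 reactions, barriers move by 5.1 kcal/mol in the median, gaps by 0.4 kcal/mol, each taken without its sign; in eight of ten pairs the gap moves by 0.8 kcal/mol at most; the order that is called at B3LYP-D3(BJ)/def2-SVP, in 79 pairs, stands at ωB97M-V/def2-TZVP in 68, is turned round in none and is too close to call in 11; this pair is among those counted.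

With a further pair of the class in view, carry the gap over from B3LYP-D3(BJ)/def2-SVP to ωB97M-V/def2-TZVP unchanged and allow 0.8 kcal/mol, which covers eight cases of ten; a single barrier is another matter: its median move, 5.1 kcal/mol, is at least twice the gap's, 0.4 kcal/mol; the 0.8 kcal/mol comes from the spread of the gaps' moves and says nothing of the error of either level.

This pair's own move of the gap, 0.6 kcal/mol, lies within the 0.8 kcal/mol that covers eight cases of ten; the cyano member has the lower barrier at B3LYP-D3(BJ)/def2-SVP and at ωB97M-V/def2-TZVP alike: the order holds.

How often such an estimate holds was counted on some computed cases of the class; for further cases it may hold less often.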